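`CC(C)(C)[S@@H+:5][Si-:4](C)C>>CC(C)(C)[S:5][SiH:4](C)C`

`C[Si-:4](C)[S@@H+:5]C>>C[SiH:4](C)[S:5]C`

The two reactions drawn here belong to one class: read from left to right, each is a shift of a hydrogen from sulfur to silicon in the Lewis adduct of a silylene with a single thiol molecule, the second half of the insertion into the S-H bond, computed in the gas phase.

One group separates the two structures: the tert-butyl member has a tert-butyl group on S5 where the methyl member has a methyl group. Each reactant is an uncharged molecule that carries two formal charges. Si4 bears two methyl groups and a formal negative charge, and it is bonded to S5, which bears a formal positive charge, H5 and the varied group. In both members the Si4-H5 bond forms and the S5-H5 bond breaks, while Si4 and S5 remain joined by a bond drawn single on both sides. The varied group sits directly on S5, a reacting atom that ends with two bonds, one to Si4 and one to that group. Each product is an uncharged silane: Si4 carries two methyl groups, the former H5 and S5.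

For either member a barrier is the height above the reactant at its lowest located minimum; the geometries come from the gas phase for both media; the barriers are given in electronic energy, all of them at B3LYP-D3(BJ)/def2-SVP; gaps of 1.0 kcal/mol or less are left uncalled.

For the tert-butyl member the barrier in the gas phase is 13.1 kcal/mol, for the methyl member it is 9.7 kcal/mol; the gap is 3.4 kcal/mol, and the lower barrier is the methyl member's.

In a conductor-like polarizable continuum model of acetonitrile the calculation gives 15.9 kcal/mol for the tert-butyl member and 13.4 kcal/mol for the methyl member: the two lie 2.5 kcal/mol apart, and the methyl member has the lower barrier.

From the gas phase to the conductor-like model of acetonitrile the tert-butyl member's barrier moves by +2.8 kcal/mol and the methyl member's by +3.7 kcal/mol; the gap, the methyl member's barrier less the tert-butyl member's, goes from -3.4 kcal/mol to -2.5 kcal/mol: a move of 0.9 kcal/mol.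

Among 123 counted pairs that 117 reactions of the class form, barriers move by 4.0 kcal/mol in the median, gaps by 0.5 kcal/mol, each taken without its sign; in eight of ten pairs the gap moves by 0.9 kcal/mol at most; where the gap is called in the gas phase, in 50 pairs, the order holds in the conductor-like model of acetonitrile in 31, turns in none and is too close to call in 19; this pair is among those counted.

Where a further pair of the class comes in, carry the gap over from the gas phase to the conductor-like model of acetonitrile unchanged and allow 0.9 kcal/mol, which covers eight cases of ten; the barriers themselves move at least twice as far: 4.0 kcal/mol in the median against 0.5 kcal/mol; how true the continuum model is lies outside these numbers.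

With 0.9 kcal/mol, the move of this pair's gap lies within the allowance of 0.9 kcal/mol; the methyl member has the lower barrier in the gas phase and in the conductor-like model of acetonitrile alike: the order holds.

How often such an estimate holds was counted on some computed cases of the class; for further cases it may hold less often.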